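`CC(C)O[C:5]1=[CH:4][CH2:2][S:3](=O)(=O)[C@@H:8]1C`

Notes to self, on one saddle point and its many barriers. Two bonds have to break, C2-S3 and C8-S3, in `CC(C)O[C:5]1=[CH:4][CH2:2][S:3](=O)(=O)[C@@H:8]1C>>CC(C)O/[C:5]([CH:4]=[CH2:2])=[CH:8]/C.O=[S:3]=O`. Nothing new is joined to anything: the rest is a shift of double bonds along the carbon chain. C2-C4 rises to a double bond, C5-C8 rises to a double bond, and C4-C5 drops to a single bond. The reactant is a five-membered ring. The isopropoxy group stands on C5 and the methyl group on C8. S3 carries its two oxygens and leaves with them. As drawn, from left to right, this step is a cheletropic loss of sulfur dioxide from a 3-sulfolene to a diene.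

So what is open? How high is the saddle point above the reactant? And once I say "the barrier", which number do I mean, given that one saddle point carries several correct ones? Ground rule for these notes: barriers are counted from the reactant at its lowest located minimum; unless something else is named they are given in electronic energy, in the gas phase, at ωB97M-V/def2-TZVP//B3LYP-D3(BJ)/def2-SVP.

With that settled, the calculation gives a barrier of 37.4 kcal/mol in electronic energy above the reactant at its lowest located minimum at ωB97M-V/def2-TZVP//B3LYP-D3(BJ)/def2-SVP in the gas phase. This is the bare number, the one to go back to when the others get confusing.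

Now the terms go on one at a time. With zero-point energy included, the step has a barrier of 35.5 kcal/mol in electronic energy with zero-point energy above the reactant at its lowest located minimum at ωB97M-V/def2-TZVP//B3LYP-D3(BJ)/def2-SVP in the gas phase. The enthalpy of activation is the difference in enthalpy between the transition state and the reactant: the difference in electronic energy with zero-point and thermal energy included, plus the pressure-volume term. Here the saddle point carries a barrier of 35.7 kcal/mol in enthalpy above the reactant at its lowest located minimum at ωB97M-V/def2-TZVP//B3LYP-D3(BJ)/def2-SVP in the gas phase. Free energy in its harmonic form comes next, and the step then has a barrier of 35.6 kcal/mol in free energy (harmonic, 1 atm) above the reactant at its lowest located minimum at ωB97M-V/def2-TZVP//B3LYP-D3(BJ)/def2-SVP in the gas phase. Changing the treatment of the low modes gives a barrier of 35.2 kcal/mol in free energy (low modes after Grimme, 1 atm) above the reactant at its lowest located minimum at ωB97M-V/def2-TZVP//B3LYP-D3(BJ)/def2-SVP in the gas phase. Then the standard state: the harmonic treatment carries a barrier of 35.6 kcal/mol in free energy (harmonic, 1 M) above the reactant at its lowest located minimum at ωB97M-V/def2-TZVP//B3LYP-D3(BJ)/def2-SVP in the gas phase. With the low modes treated after Grimme, I end up with a barrier of 35.2 kcal/mol in free energy (low modes after Grimme, 1 M) above the reactant at its lowest located minimum at ωB97M-V/def2-TZVP//B3LYP-D3(BJ)/def2-SVP in the gas phase.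

Where does the step lead? The path ends with a reaction energy of 2.9 kcal/mol in electronic energy between the minima at the two ends of the path at B3LYP-D3(BJ)/def2-SVP in the gas phase. The calculation finds a reaction energy of 18.3 kcal/mol in electronic energy between the minima at the two ends of the path at ωB97M-V/def2-TZVP//B3LYP-D3(BJ)/def2-SVP in the gas phase.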